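`CO[CH:3]=[C:7]=O.C[C:6](Cl)=[C:9]=O`

Two bonds have to be made: C3-C9 forms and C7-C6 forms. Nothing breaks outright, but C3-C7 drops to a single bond and C6-C9 drops to a single bond. What do the partners bring? In `CO[CH:3]=[C:7]=O`, C3 carries a methoxy group and a hydrogen and is double-bonded to C7, which holds its oxygen. In `C[C:6](Cl)=[C:9]=O`, C6 carries a methyl group and a chlorine and is double-bonded to C9. Do the atoms end up where those bonds put them? In `CO[C@H:3]1[C:7](=O)[C@@:6](C)(Cl)[C:9]1=O`, C3, C9, C6 and C7 stand in a four-membered ring, and C7 and C9 each keep an oxygen. As drawn, from left to right, this step is a [2+2] cycloaddition of two ketenes to a cyclobutane-1,3-dione.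

The saddle point and the minima on both sides were optimised at B3LYP-D3(BJ)/def2-SVP, and every other level here is a single point on those geometries. How high is the barrier, and what happens to that number when the level changes? A sceptic asks about the change before the height. What follows is electronic energy at B3LYP-D3(BJ)/def2-SVP in the gas phase wherever nothing else is named, with each barrier counted from the separated molecules.

Begin with the level that differs from the geometry's own in its basis set alone. Going from B3LYP-D3(BJ)/def2-SVP to B3LYP-D3(BJ)/def2-TZVP//B3LYP-D3(BJ)/def2-SVP, in electronic energy in the gas phase, raises the barrier, counted from the separated molecules, by 3.5 kcal/mol. A different method and a different basis set at once come next. Going from B3LYP-D3(BJ)/def2-SVP to M06-2X/6-311+G(d,p)//B3LYP-D3(BJ)/def2-SVP, in electronic energy in the gas phase, raises the barrier, counted from the separated molecules, by 3.1 kcal/mol. The remaining level also differs on both counts. Going from B3LYP-D3(BJ)/def2-SVP to PBE0-D3(BJ)/def2-TZVP//B3LYP-D3(BJ)/def2-SVP, in electronic energy in the gas phase, moves the barrier, counted from the separated molecules, by 0.7 kcal/mol, which counts as about the same.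

With the shifts known, what are the heights themselves? With the saddle point and the minima on both sides kept as optimised at B3LYP-D3(BJ)/def2-SVP, the barrier in electronic energy above the separated molecules in the gas phase comes to 4.3 kcal/mol at B3LYP-D3(BJ)/def2-SVP, 7.8 kcal/mol at B3LYP-D3(BJ)/def2-TZVP, 7.4 kcal/mol at M06-2X/6-311+G(d,p) and 5.1 kcal/mol at PBE0-D3(BJ)/def2-TZVP.

One thing is still open: what lies between the two ketenes and the finished ring at each of the four levels? For `CO[C@H]1C(=O)[C@@](C)(Cl)C1=O` against its two parents, the calculation gives a reaction energy of -37.3 kcal/mol in electronic energy between the separate, relaxed molecules of the two sides at B3LYP-D3(BJ)/def2-SVP in the gas phase. Next in the same order comes a reaction energy of -30.8 kcal/mol in electronic energy between the separate, relaxed molecules of the two sides at B3LYP-D3(BJ)/def2-TZVP//B3LYP-D3(BJ)/def2-SVP in the gas phase. The third entry for this ring is a reaction energy of -37.0 kcal/mol in electronic energy between the separate, relaxed molecules of the two sides at M06-2X/6-311+G(d,p)//B3LYP-D3(BJ)/def2-SVP in the gas phase. The set closes with a reaction energy of -39.2 kcal/mol in electronic energy between the separate, relaxed molecules of the two sides at PBE0-D3(BJ)/def2-TZVP//B3LYP-D3(BJ)/def2-SVP in the gas phase.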